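The reactant `[H]/N=[CH:3]\[N:1]=[N:9]/[H]` is an open chain. Its centre is the carbon C3, which carries one hydrogen, a double bond to an imine nitrogen with a hydrogen of its own, and a single bond to N1. N1 is doubly bonded to N9, and N9 bears the hydrogen H9. The products are `N=[CH2:3]` and `[N:9]#[N:1]`. Reading one side against the other gives the list of changes. C3-H9 forms, so that C3 ends with two hydrogens. N9-H9 breaks, and C3-N1 breaks, which sets the two nitrogen atoms free as a molecule of their own. N1-N9, drawn double in the reactant, is drawn triple in the product. The imine group on C3 is drawn the same on both sides.

H9 has to pass from N9 to C3, and these two atoms are linked through N1. The reacting atoms C3, N1, N9 and H9 thus form a ring of four atoms at the transition state. The drawn structures leave several things open. Does the hydrogen leave N9 as it arrives at C3, or is there an interval between the two events? Does the path have one stage or several? Where on the path does the transition state lie, and how high is it?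

Two conventions are needed to follow the path. For the energies, what follows is electronic energy at B3LYP-D3(BJ)/def2-SVP in the gas phase wherever nothing else is named, with each barrier counted from the minimum at the reactant end of the path. For the bonds, bond orders are Wiberg bond orders in the IAO basis.

The place to look near the reactant end is the distance between H9 and its destination C3, next to the two bonds that are to be given up: at 3% of the stretch of the path in which the bonds change the electronic energy at B3LYP-D3(BJ)/def2-SVP in the gas phase is 14.5 kcal/mol above the minimum at the reactant end of the path, with C3-H9 at 2.07 Å (bond order 0.02), N9-H9 at 1.07 Å (0.88), C3-N1 at 1.59 Å (0.89).

The next thing to look at is the hydrogen itself, seen from both of its partners, and the link from C3 to the departing nitrogen pair. In the middle of the stretch the calculation finds that at 50% of that stretch the energy is 54.8 kcal/mol, with C3-H9 at 1.66 Å (bond order 0.21), N9-H9 at 1.21 Å (0.66), C3-N1 at 1.90 Å (0.61).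

The question of the summit comes next, and the transition state lies at 56% of the stretch of the path in which the bonds change. At the top of the path the four ring atoms stand as follows: at 56% of the stretch of the path in which the bonds change the electronic energy at B3LYP-D3(BJ)/def2-SVP in the gas phase is 57.3 kcal/mol above the minimum at the reactant end of the path, with C3-H9 at 1.57 Å (bond order 0.34), N9-H9 at 1.31 Å (0.51), C3-N1 at 1.91 Å (0.52). As to its character, judged by how far the bond changes have come, the transition state is central.

The height of the step, taken from the path's own geometries, is a barrier of 57.3 kcal/mol in electronic energy above the minimum at the reactant end of the path at B3LYP-D3(BJ)/def2-SVP in the gas phase. A single-point energy on the same geometries yields a barrier of 59.3 kcal/mol in electronic energy above the minimum at the reactant end of the path at ωB97M-V/def2-TZVP//B3LYP-D3(BJ)/def2-SVP in the gas phase.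

There remains the question of how the changes are spread over the path. On the number of stages, along the path the bonds change in one stage. For the hydrogen and its two partners, along the path N9-H9 and C3-H9 change together.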